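`C=[CH:5][O:4][C:2](=O)[O:1]O`

The bonds of this step change in a ring of four atoms at the saddle point, made up of C5, O4, C2 and O1, and the reaction as drawn is `C=[CH:5][O:4][C:2](=O)[O:1]O>>O=[C:2]=[O:4].C=[CH:5][O:1]O`. A carbon-oxygen bond forms, two carbon-oxygen bonds break and a carbon-oxygen single bond becomes a double bond: this step and the other members of its class, steps that start from one molecule, taken from two public data sets and computed anew, share this pattern of bonds. Membership goes by the changing bonds and by which of them share an atom, not by what else the molecule bears; the largest member has 10 non-hydrogen atoms. The starting molecule `C=[CH:5][O:4][C:2](=O)[O:1]O` is an open chain with a carbonyl carbon near its middle. C2 carries three oxygens and no hydrogen: its carbonyl oxygen, O4 and O1. O4 links C2 to C5, the inner carbon of a vinyl group, and bears nothing further. C5 bears one hydrogen and a double bond to the methylene end of that vinyl group. O1 links C2 to a hydroxyl oxygen, and those two oxygens form a hydroperoxy group on the carbonyl carbon. Reading the labels across the arrow, C5-O1 forms, C5-O4 breaks and C2-O1 breaks, while C2-O4 rises to a double bond. One molecule gives two. Carbon dioxide, `O=[C:2]=[O:4]`, is the new small molecule, with C2 now bearing double bonds to two oxygens, one of them O4. The other product is vinyl hydroperoxide, `C=[CH:5][O:1]O`, in which C5 now bears O1. Both barriers count from the minimum at the reactant end of the path, at B3LYP-D3(BJ)/def2-SVP in the gas phase, with geometries and harmonic frequencies of that level; in this class one molecule passes through the saddle point. The energy that vibrations keep at absolute zero, the zero-point energy, differs between starting point and saddle point: that difference is added to the electronic barrier. This step's barrier goes from 61.2 kcal/mol in electronic energy to 58.7 kcal/mol with zero-point energy: by -2.5 kcal/mol. Four in five of 110 counted steps of the class show a correction from -3.4 kcal/mol to -1.6 kcal/mol, median -2.7 kcal/mol; this step's correction lies inside that range. With 2.7 kcal/mol taken off, the electronic barrier met the barrier with zero-point energy within 1.1 kcal/mol in at least four of five counted steps; the same serves for a further step of the class. Tried on this step: 61.2 kcal/mol with 2.7 kcal/mol taken off comes to 58.5 kcal/mol; the calculation gives 58.7 kcal/mol: 0.2 kcal/mol off, inside the margin.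

How often such an estimate holds was counted on some computed cases of the class; for further cases it may hold less often.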